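`CCC(C)(C)[S@H+:7][Si-:6](C)C`

The bonds to be made and broken are Si6-H7 and S7-H7 in `CCC(C)(C)[S@H+:7][Si-:6](C)C>>CCC(C)(C)[S:7][SiH:6](C)C`. As drawn, from left to right, this step is a shift of a hydrogen from sulfur to silicon in the Lewis adduct of a silylene with a single thiol molecule, the second half of the insertion into the S-H bond, computed in the gas phase. The reactant is a single molecule with opposite formal charges on two neighbouring atoms. S7 bears the positive charge and three substituents: H7, Si6 and a tertiary alkyl group, whose attached carbon carries two methyl groups and an ethyl group. Si6 bears the negative charge and three substituents: S7 and two methyl groups. With three substituents each, both atoms carry a lone pair as drawn. In this step S7-H7 breaks and Si6-H7 forms. The product is neutral at both atoms: Si6 now bears the former H7 as its fourth substituent, and S7 has two substituents, the alkyl group and Si6. In this class one molecule passes through the saddle point; level, geometries and harmonic frequencies: B3LYP-D3(BJ)/def2-SVP; an ideal gas, 298.15 K, 1 atm; barriers count from the reactant at its lowest located minimum. Zero-point energy, thermal enthalpy and entropy all change on the way up; the first two changes, and minus the temperature times the third, make the electronic barrier a free energy of activation. For this step the calculation gives 12.8 kcal/mol in electronic energy and 10.8 kcal/mol in free energy: its correction is -2.0 kcal/mol. 141 steps of the class are counted: their median correction is -2.2 kcal/mol, and four of five run from -2.8 kcal/mol to -1.7 kcal/mol; this step's correction lies inside that range. With only the electronic barrier of a further step in hand: take off 2.2 kcal/mol, keep 0.6 kcal/mol as margin; at least four of five counted steps lay inside. What the median correction gives here, 10.6 kcal/mol, misses the computed 10.8 kcal/mol by 0.2 kcal/mol: inside the margin.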